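Notes to self on this step. Start with the drawn reactant, `C[NH:6]/[N:7]=[N:5]\[C:1]#N`: N6 carries a methyl group and a hydrogen, N7 sits in the middle of the three-nitrogen chain, and N5 at the other end carries the cyano group through C1. The whole step as drawn is `C[NH:6]/[N:7]=[N:5]\[C:1]#N>>C[NH:6][C:1]#N.[N:5]#[N:7]`. N6-C1 forms, N5-C1 breaks, N6-N7 breaks, and N7-N5 rises to a triple bond. At the transition state the reacting atoms N6, N7, N5 and C1 form a ring of four atoms.

The forecaster reasoned that the lone pair on N6 would let it attack C1 and that the cyano group would stabilize negative charge on C1 as N5-C1 loosened. It reasoned that the forbidden four-center topology would still keep the barrier above typical pericyclic values. The forecaster expected the carbon transfer to lead: N5-C1 should break in a substitution-like fashion, and N6-N7 should give way only once N5 and N7 had begun to contract toward a triple bond. The forecaster thought the large driving force would pull the transition state before the midpoint and the four-center geometry would pull it back, so it judged the transition state central. The forecaster pictured a single transition state and a smooth progression, so it concluded that the path would run in one stage.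

Energy convention for these notes: barriers are counted from the minimum at the reactant end of the path; unless something else is named they are given in electronic energy, in the gas phase, at B3LYP-D3(BJ)/def2-SVP. Bond convention: bond orders are Wiberg bond orders in the IAO basis.

The three bonds to watch on the climb are N6-C1, N5-C1 and N6-N7. At 25% of the stretch of the path in which the bonds change the electronic energy at B3LYP-D3(BJ)/def2-SVP in the gas phase is 21.4 kcal/mol above the minimum at the reactant end of the path, with N6-C1 at 2.27 Å (bond order 0.07), N5-C1 at 1.38 Å (1.12), N6-N7 at 1.44 Å (1.02).

Where does the transition state lie? The transition state lies at 63% of the stretch of the path in which the bonds change. The blind forecast that the transition state would be central holds: judged by how far the bond changes have come, the transition state is central. At that saddle point the calculation gives a barrier in electronic energy above the minimum at the reactant end of the path at B3LYP-D3(BJ)/def2-SVP in the gas phase that comes to 48.5 kcal/mol. Right beside it stands a barrier in electronic energy above the minimum at the reactant end of the path at ωB97M-V/def2-TZVP//B3LYP-D3(BJ)/def2-SVP in the gas phase that comes to 43.9 kcal/mol. On the height of the climb, the blind forecast of 40.0 kcal/mol for the barrier in electronic energy above the minimum at the reactant end of the path at B3LYP-D3(BJ)/def2-SVP in the gas phase came out 8.5 kcal/mol too low.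

Do the bonds change together or one after the other? Along the path N6-C1 and N6-N7 change together. For the sequence of the two breaking bonds, the blind forecast that N5-C1 would change before N6-N7 along the path has the numbers leaning against it: the bond orders before and beyond the saddle point put N6-N7 ahead, though not by enough on every measure for a firm call. The forecast that the path would run in one stage holds: the path runs in one stage.

Beyond the saddle point, N6-C1, N5-C1 and N6-N7 are the bonds to read again. At 75% of the stretch of the path in which the bonds change the electronic energy at B3LYP-D3(BJ)/def2-SVP in the gas phase is 35.2 kcal/mol above the minimum at the reactant end of the path, with N6-C1 at 1.53 Å (bond order 0.90), N5-C1 at 1.70 Å (0.47), N6-N7 at 1.89 Å (0.37).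

At 75% of that stretch the path is not yet at its end: the energy there lies 92.1 kcal/mol above the minimum at the product end of the path. The step has a reaction energy in electronic energy between the minima at the two ends of the path at B3LYP-D3(BJ)/def2-SVP in the gas phase that comes to -56.9 kcal/mol. This step's reaction energy is better taken from ωB97M-V/def2-TZVP, which on the same geometries gives -67.7 kcal/mol.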